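How high is the barrier of this step, and what does its transition state look like?

Start with what the forecaster could see: the structures, the bonds that change, the level and the medium. It could see no number of the calculation.

The step as drawn is `C[C:1](=[C:4]=[O:7])[CH:8](N)[CH2:5]C>>[O+:7]#[C-:4].C/[C:1](=[CH:8]/N)[CH2:5]C`. On the reactant side, C1 carries a methyl group, C8 and a double bond to C4, and C4 carries a double bond to O7. C8 carries the amino group and an ethyl group, joined through C5. Three bonds change as drawn in the skeleton: C5-C1 forms, and both C1-C4 and C8-C5 break. C4 departs with O7 as carbon monoxide, `[C-]#[O+]`, and C4-O7 rises to a triple bond. C8-C1 rises to a double bond in the other product, `CC/C(C)=C\N`.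

The forecaster reasoned that the loss of carbon monoxide would be coupled to a shift of C5 from C8 onto C1. It reasoned that the transition state would have to stretch C1-C4 and loosen C8-C5 while partial bonding built up between C5 and C1. The forecaster argued that the nitrogen lone pair would help as C8-C5 loosened. It judged that the ethyl group would be a reasonable migrator. It expected the barrier to lie below a stepwise carbene route and above ordinary pericyclic steps. The forecaster pictured C5 bridging C8 and C1 at the saddle point. It expected C8-C5 to be stretched only moderately, and it expected the forming C5-C1 contact to be still long. The forecaster judged that the migration would be roughly synchronous with the loss of carbon monoxide, so the transition state should be central.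

Now to the calculation. The path has a single stage, and its saddle point carries a single imaginary frequency of 713i cm-1.

Take the bond that C5 must give up. In the calculation C5 is bonded to C8 with a C8-C5 distance of 1.54 Å at the reactant end of the path, and next comes a C8-C5 distance of 2.01 Å at the transition state. The forecast of 1.96 Å for C8-C5 came out 0.05 Å too short, which counts as a hit.

For the new bond on C1, the path ends on a C5-C1 distance of 1.51 Å at the product end of the path and passes through a C5-C1 distance of 1.90 Å at the transition state. The forecast of 2.12 Å for C5-C1 came out 0.22 Å too long.

The remaining bond runs from a C1-C4 distance of 1.32 Å at the reactant end of the path to a C1-C4 distance of 1.50 Å at the transition state.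

Now the energy. What follows is electronic energy at ωB97M-V/def2-TZVP on geometries from B3LYP-D3(BJ)/def2-SVP in the gas phase wherever nothing else is named, with each barrier counted from the minimum at the reactant end of the path. The step as a whole has a reaction energy in electronic energy between the minima at the two ends of the path at ωB97M-V/def2-TZVP//B3LYP-D3(BJ)/def2-SVP in the gas phase that comes to -4.0 kcal/mol. As for the climb, on the geometries optimised at B3LYP-D3(BJ)/def2-SVP, the saddle point's and those of the minima on both sides, the barrier in electronic energy above the minimum at the reactant end of the path in the gas phase comes to 81.0 kcal/mol at B3LYP-D3(BJ)/def2-SVP, 82.8 kcal/mol at M06-2X/def2-TZVP and 82.2 kcal/mol at ωB97M-V/def2-TZVP. The blind forecast of 57.0 kcal/mol for the barrier in electronic energy above the minimum at the reactant end of the path at ωB97M-V/def2-TZVP//B3LYP-D3(BJ)/def2-SVP in the gas phase came out 25.2 kcal/mol too low.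

What remains is the look of the saddle point. The bond orders are of Wiberg's kind, in the IAO basis and the charges are IAO charges, at B3LYP-D3(BJ)/def2-SVP. The three bonds of the skeleton stand at C5-C1 with a bond order of 0.47 at the transition state, C1-C4 with a bond order of 1.16 and C8-C5 with a bond order of 0.42. Beside them stand C4-O7 with a bond order of 1.88 and C8-C1 with a bond order of 1.10.

The departing carbon has a charge of 0.39 e on C4 at the reactant end of the path and then a charge of -0.02 e on C4 at the transition state. The carbon that receives the ethyl group has a charge of -0.20 e on C1 at the reactant end of the path and then a charge of 0.00 e on C1 at the transition state.

The motion across the saddle point is shared out as well: C5-C1 makes up 59% of the stretching of the three forming and breaking bonds in the imaginary mode, C1-C4 makes up 24% of the stretching of the three forming and breaking bonds in the imaginary mode and C8-C5 makes up 16% of the stretching of the three forming and breaking bonds in the imaginary mode.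

Bond by bond, C5-C1 has covered 46% of the way to its product bond order at the transition state, C1-C4 has covered 32% of the way to its product bond order and C8-C5 has covered 58% of the way to its product bond order. The three forming and breaking bonds have made 45% of their change in bond order on average, and the calculation has a synchronicity of 0.85 at the transition state. On the position along the path: the blind forecast that the transition state would be central holds: this is a central transition state.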